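`C[N-:9][N+:2]#[C:6]C(F)(F)F.CCO[C:4]#[CH:7]`

Bonds to make: C6-C4 and N9-C7, in `C[N-:9][N+:2]#[C:6]C(F)(F)F.CCO[C:4]#[CH:7]>>CCO[c:4]1[c:6](C(F)(F)F)[n:2][n:9](C)[cH:7]1`. The step drawn here, read from left to right, is a 1,3-dipolar cycloaddition of a nitrile imine to an alkyne. Nothing is cut outright as drawn: C6-N2 and C4-C7 are triple bonds on the left and ring bonds on the right. The nitrile imine is `C[N-:9][N+:2]#[C:6]C(F)(F)F`. N9 carries the formal negative charge and a methyl group, N2 carries the formal positive charge, and C6, triple-bonded to N2, bears a trifluoromethyl group. The alkyne is `CCO[C:4]#[CH:7]`, an ethoxy group on C4 and a hydrogen on the terminal carbon C7. C6-C4 joins the carbon with the trifluoromethyl group to the carbon with the ethoxy group, and N9-C7 joins the methylated nitrogen to the terminal carbon. New in the neutral product `CCO[c:4]1[c:6](C(F)(F)F)[n:2][n:9](C)[cH:7]1` is a five-membered ring, closed by these two bonds, with two adjacent nitrogens; C6 and C4 now stand side by side with their groups, and N9 now bears the methyl group and C7 as well as N2.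

Barriers from the separated molecules, in electronic energy, in the gas phase, on geometries optimised at B3LYP-D3(BJ)/def2-SVP. Between B3LYP-D3(BJ)/def2-SVP and B3LYP-D3(BJ)/def2-TZVP this step's barrier moves by +3.3 kcal/mol: from 5.0 kcal/mol to 8.3 kcal/mol. For that change the class's median is +2.5 kcal/mol over 112 steps computed alike; eight of ten lie between +2.0 kcal/mol and +3.6 kcal/mol; this step lies inside that span. What carries over to a next step computed alike is the barrier at B3LYP-D3(BJ)/def2-SVP plus the class's median, with an allowance of 1.1 kcal/mol, as an estimate of the barrier at B3LYP-D3(BJ)/def2-TZVP: of the steps counted, eight of ten or more bear that out. This step's own barriers, 5.0 kcal/mol at B3LYP-D3(BJ)/def2-SVP and 8.3 kcal/mol at B3LYP-D3(BJ)/def2-TZVP, differ by 3.3 kcal/mol; the sum with the median, 7.5 kcal/mol, is 0.8 kcal/mol off, within the allowance. This step is one of the 112 steps counted.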